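The step as drawn is `C=CC[N:6]=[N+:3]=[N-:4].COB(OC)[C:7]#[CH:8]>>C=CC[n:6]1[n:3][n:4][c:7](B(OC)OC)[cH:8]1`. As drawn, from left to right, this step is a 1,3-dipolar cycloaddition of an azide to an alkyne.

The azide `C=CC[N:6]=[N+:3]=[N-:4]` carries an allyl group on N6: a methylene carbon links N6 to a vinyl end. Its three nitrogens form a chain running N6, N3, N4, with a positive formal charge on the central N3 and a negative one on the terminal N4. As drawn, N6-N3 and N3-N4 are both double bonds. The alkyne `[CH:8]#[C:7]B(OC)OC` has a triple bond between C7 and C8. C8 is the terminal carbon and bears one hydrogen, while C7 bears a boron atom that carries two methoxy groups.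

Two bonds form: N6-C8 joins the allyl-bearing nitrogen to the hydrogen-bearing carbon, and N4-C7 joins the terminal nitrogen to the boron-bearing carbon. The product `C=CC[n:6]1[cH:8][c:7](B(OC)OC)[n:4][n:3]1` has a new five-membered ring made up of the three nitrogens and the two former alkyne carbons, with the boron group on C7 and the hydrogen on C8.

Geometries from B3LYP-D3(BJ)/def2-SVP; on them electronic energies in the gas phase, barriers from the complex of the two partners. The barrier of this step: 16.9 kcal/mol at B3LYP-D3(BJ)/def2-SVP; 19.0 kcal/mol at B3LYP-D3(BJ)/def2-TZVP; the move, +2.1 kcal/mol. The 34 steps of its class computed alike show +2.0 kcal/mol in the median for that change, eight of ten between +1.6 kcal/mol and +2.3 kcal/mol: this step lies inside that span. For a next step computed alike expect the barrier at B3LYP-D3(BJ)/def2-TZVP within 0.4 kcal/mol of its barrier at B3LYP-D3(BJ)/def2-SVP plus the class's median: in the class itself that held for eight of ten or more of the steps. If nothing is added, this step's barrier at B3LYP-D3(BJ)/def2-SVP is 2.1 kcal/mol off the one at B3LYP-D3(BJ)/def2-TZVP; with the median added the sum reads 18.9 kcal/mol and misses by 0.1 kcal/mol: within the allowance. This step is one of the 34 steps counted.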